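Two bonds have to be made in `c1ccc([C:4]#[N+:7][S-:8])cc1.C/[CH:3]=[CH:9]/OC(F)(F)F>>C[C@H:3]1[C:4](c2ccccc2)=[N:7][S:8][C@@H:9]1OC(F)(F)F`: C4-C3 and S8-C9. As drawn, no bond breaks outright. C4-N7 is drawn as a triple bond on the left and as a double bond on the right, and C3-C9 drops to a single bond. As drawn, from left to right, this step is a 1,3-dipolar cycloaddition of a nitrile sulfide to an alkene.

The nitrile sulfide `[S-:8][N+:7]#[C:4]c1ccccc1` is a chain of three atoms, C4, N7 and S8, with the phenyl ring on C4, a formal positive charge on N7 and a formal negative charge on S8. The alkene `C/[CH:3]=[CH:9]/OC(F)(F)F` carries the methyl group on C3 and the trifluoromethoxy group on C9, bonded through its oxygen. C4 and S8, the two ends of the chain, are the atoms that take up new partners, and C3 and C9 are the atoms they meet. N7 makes no new bond. The product `C[C@H:3]1[C:4](c2ccccc2)=[N:7][S:8][C@@H:9]1OC(F)(F)F` holds a five-membered ring. C3, C4, N7, S8 and C9 are its members, with N7 and S8 bonded to each other. Both atoms are neutral as drawn there, so the two formal charges of the chain are gone. C3 now holds a hydrogen, the methyl group, C4 and C9; C9 holds a hydrogen, the oxygen, S8 and C3. The phenyl ring stays on C4, which is joined to N7 by the double bond.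

The path now has to be followed from the reactant end to the product end. The path runs in one stage. Unless the sentence names something else, read every energy as electronic energy at B3LYP-D3(BJ)/def2-SVP in the gas phase and every barrier as measured from the complex of the two partners. The charges are IAO charges and the bond orders are of Wiberg's kind, in the IAO basis.

Where on the path does the transition state lie? 32% of the stretch of the path in which the bonds change lies before the transition state. The atoms to look at there are C4 and C3 on one side of the ring and S8 and C9 on the other. 32% into the stretch of the path in which the bonds change, the electronic energy at B3LYP-D3(BJ)/def2-SVP in the gas phase stands at 14.9 kcal/mol above the complex of the two partners; C4-C3 is 2.17 Å long (bond order 0.32), S8-C9 is 2.76 Å long (0.26).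

How high is the barrier? The calculation finds a barrier that comes to 14.9 kcal/mol above the complex of the two partners, in electronic energy at B3LYP-D3(BJ)/def2-SVP in the gas phase. Beside it stands a barrier that comes to 18.2 kcal/mol above the complex of the two partners, in electronic energy at ωB97M-V/def2-TZVP//B3LYP-D3(BJ)/def2-SVP in the gas phase.

And judged by the bond orders, is the transition state early or late? Early or late is judged here by the bond orders: on average the two forming bonds have come 29% of their way at the transition state (early under 40%, late over 60%), which makes it early; the place on the way, in per cent of the stretch, is a second measure.

The bonds to look at are again C4-C3 and S8-C9. 98% into the stretch of the path in which the bonds change, the electronic energy at B3LYP-D3(BJ)/def2-SVP in the gas phase stands at 23.7 kcal/mol below the complex of the two partners; C4-C3 is 1.54 Å long (bond order 0.96), S8-C9 is 2.07 Å long (0.87). The point at 98% of that stretch is not the path's end: its energy stands 9.1 kcal/mol above the minimum at the product end of the path. The calculation gives a -32.8 kcal/mol reaction energy between the minima at the two ends of the path, in electronic energy at B3LYP-D3(BJ)/def2-SVP in the gas phase. On the same geometries the more reliable ωB97M-V/def2-TZVP gives this step a reaction energy of -42.7 kcal/mol.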